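Given `CCC(=O)c1ccc(-[c:6]2[n:1][n:4][n:5](C)[n:2]2)o1>>CCC(=O)c1ccc([C:6]#[N+:2][N-:5]C)o1.[N:1]#[N:4]`, which bonds are made and broken, and what stands at the reacting atoms?

As drawn, from left to right, this step is a loss of dinitrogen from a 2-substituted tetrazole to a nitrile imine.

C6-N1 and N5-N4 are the two bonds that break, both in the same step. The product side has no bond between atoms that were unbonded in the reactant. The reactant `CCC(=O)c1ccc(-[c:6]2[n:1][n:4][n:5](C)[n:2]2)o1` carries a five-membered ring of one carbon and four nitrogen atoms. C6 is the carbon of that ring, and N5 is the ring nitrogen that bears the methyl group. The loss of C6-N1 and N5-N4 opens the ring at two places and takes N1 and N4 out of it as the single molecule `[N:1]#[N:4]`. N1-N4 rises to a triple bond in this molecule, whose two atoms keep no bond to the rest of the structure. The other product, `CCC(=O)c1ccc([C:6]#[N+:2][N-:5]C)o1`, holds what remains of the ring as an open chain of C6, N2 and N5. C6-N2 rises to a triple bond in this chain. N2 carries a formal positive charge and N5 a formal negative charge, whereas the reactant as drawn carries no formal charge at all. The methyl group therefore stands at the negatively charged end of the chain. At the other end, C6 bears a furan ring. The two carbons next to the furan oxygen hold C6 and a propanoyl group.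

The class is one in which one molecule becomes two; both reaction energies are taken between the separate, relaxed molecules of the two sides, the reactant side's energy being taken off the product side's; energies, geometries and harmonic frequencies alike come from B3LYP-D3(BJ)/def2-SVP, gas phase; free energies are for ideal gases at 298.15 K, each species at 1 atm. This step's reaction energy: 24.8 kcal/mol in electronic energy, 8.0 kcal/mol in free energy; the correction is -16.8 kcal/mol. The entropy term alone comes to -13.4 kcal/mol: two molecules move and turn freely where one did, and what was vibration is now free motion; beside the entropy term stands -3.4 kcal/mol of zero-point energy and thermal enthalpy. Over all 8,144 computed steps in which one molecule becomes two, whatever their class, none larger than 24 non-hydrogen atoms, the corrections centre on a median of -15.1 kcal/mol, with four in five between -17.1 kcal/mol and -13.3 kcal/mol; so a step of no known class is estimated by its electronic reaction energy less 15.1 kcal/mol, with 2.0 kcal/mol as the margin. That margin comes from the steps counted, most of which lose a small molecule, and does not hold for every class: many steps that split a molecule take off about 18 kcal/mol. Among 274 counted steps of this class the median correction is -16.5 kcal/mol; -17.2 kcal/mol to -15.7 kcal/mol holds four in five; this step lies inside that range. On a further step of the class the estimate of the reaction energy in free energy is its electronic reaction energy less 16.5 kcal/mol, give or take 0.8 kcal/mol, as far as that range reaches from the median; the two margins come from how far the corrections scatter; the error of the level itself is in neither. On this step, by the count of molecules alone, 24.8 kcal/mol less 15.1 kcal/mol gives 9.7 kcal/mol, 1.7 kcal/mol from the computed 8.0 kcal/mol: inside the count's margin of 2.0 kcal/mol. By the class's rule the estimate is 24.8 kcal/mol less 16.5 kcal/mol, or 8.3 kcal/mol: a gap of 0.3 kcal/mol to the computed 8.0 kcal/mol, inside that rule's margin of 0.8 kcal/mol; on this step the class's rule is the closer of the two.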